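The forecaster saw the structures, the bonds that change, the level and the medium. It saw no number from the calculation. I start from the same place, with the drawing alone.

The step as drawn is `O=C([C@@H]1C[C@@H:7]2[CH:3]=[CH:4][C@H:5]1[C:8](=O)[O:1]2)C(F)(F)F>>O=[C:8]=[O:1].O=C([C@@H]1C[CH:7]=[CH:3][CH:4]=[CH:5]1)C(F)(F)F`.

The step drawn here, read from left to right, is a retro-Diels-Alder loss of carbon dioxide from the bicyclic adduct of a 2-pyrone and an alkene.

I read the drawing atom by atom. O1 and C8 make up the lactone bridge, and C8 also bears the carbonyl oxygen. Two bonds break: C5-C8 and C7-O1. O1-C8 rises to a double bond, and C8 leaves with its two oxygens as carbon dioxide. C3-C7 rises to a double bond. C5-C4 rises to a double bond. C4-C3 drops to a single bond. The six-membered carbon ring stays and ends up as a diene. The trifluoroacetyl group sits on the ring carbon next to C5, outside the changing bonds. I commit to that reading and move on.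

Now the forecaster's reasoning. The forecaster reasoned that extruding carbon dioxide from such a lactone would need heating. It judged the barrier from that. The forecaster thought C5-C8 was the weaker bond in this bridge. It expected that bond to stretch further at the transition state than C7-O1. The forecaster pictured a step that would release plenty of energy, with cleavage clearly progressed and still incomplete. It concluded that the transition state would be central.

I leave the forecast there and open the calculation. Energy is the opening question, and I fix the terms before any number: the setting, unless another is named: enthalpy, M06-2X/def2-TZVP//B3LYP-D3(BJ)/def2-SVP, the gas phase, with a barrier measured from the minimum at the reactant end of the path.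

I take the two ends of the path before the climb. The step carries a reaction energy of -8.1 kcal/mol between the minima at the two ends of the path, in enthalpy at M06-2X/def2-TZVP//B3LYP-D3(BJ)/def2-SVP in the gas phase.

The climb itself comes next. The calculation arrives at a barrier that comes to 36.9 kcal/mol above the minimum at the reactant end of the path, in enthalpy at M06-2X/def2-TZVP//B3LYP-D3(BJ)/def2-SVP in the gas phase.

The blind forecast of 31.0 kcal/mol for the barrier in enthalpy above the minimum at the reactant end of the path at M06-2X/def2-TZVP//B3LYP-D3(BJ)/def2-SVP in the gas phase lies 5.9 kcal/mol under the calculated value.

I go bond by bond now, and I begin with the carbon-carbon bond. The reactant end has a C5-C8 distance of 1.53 Å at the reactant end of the path, and the transition state has a C5-C8 distance of 1.80 Å at the transition state.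

The forecast of 2.20 Å for C5-C8 is 0.40 Å longer than the calculated value.

The carbon-oxygen bond is the other one. The optimised reactant end has a C7-O1 distance of 1.45 Å at the reactant end of the path, and the transition state has a C7-O1 distance of 2.20 Å at the transition state.

The forecast of 1.90 Å for C7-O1 is 0.30 Å shorter than the calculated value.

Lengths are settled, and I turn to electrons. I need one definition now: by bond order is meant the Wiberg bond order in the IAO basis, by charge the IAO charge, at B3LYP-D3(BJ)/def2-SVP.

The two breaking bonds stand at a C5-C8 bond order of 0.58 at the transition state and a C7-O1 bond order of 0.26. What about the bonds that build? The same structure carries a C3-C7 bond order of 1.42, a C5-C4 bond order of 1.26 and an O1-C8 bond order of 1.52. The old double bond shows a C4-C3 bond order of 1.46.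

I check the charge on the oxygen that parts from the ring carbon. The path opens with -0.34 e on O1 at the reactant end of the path and reaches -0.44 e on O1 at the transition state.

How many stages does the path have? The path has a single stage.

How far has each breaking bond come? C5-C8 has made 38% of its change in bond order at the transition state. C7-O1 has made 71% of its change in bond order. At the transition state, C5-C8 is less advanced than C7-O1. The computed structure has a synchronicity of 0.69 at the transition state. The two breaking bonds have made 54% of their change in bond order on average at the transition state.

The blind forecast that the transition state would be central holds: the saddle point is central.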